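Before anyone quotes a barrier, it pays to ask which barrier is meant. What has to be known first is what stands on the reacting atoms, and the drawing tells that: `O=C1CC[N+:8](=[CH2:4])[N-:2]1.CO/[CH:5]=[CH:7]/C>>CO[C@H:5]1[N:2]2C(=O)CC[N:8]2[CH2:4][C@@H:7]1C`. On the left, N2 carries the negative charge and is bonded to the ring's carbonyl carbon and to N8. N8 carries the positive charge, a double bond to the methylene carbon C4 and a bond to a ring methylene group. In the second molecule, the double bond joins C5, which bears the methoxy group, to C7, which bears the methyl group. Going to the right, C4-C7 forms and N2-C5 forms. C4-N8 drops to a single bond, and C7-C5 drops to a single bond. The product as drawn holds two fused five-membered rings. As drawn, from left to right, this step is a 1,3-dipolar cycloaddition of an azomethine imine to an alkene. The saddle point under discussion here has the exo shape. Endo and exo go by the alkene's methyl group here, and not by its ether group.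

What, then, has to be pinned down? How high does the saddle point stand above the starting molecules, in which kind of energy, and counted from where? Does the number stay put when the level changes, or when a continuum medium surrounds the molecules? And where does the step end?

Until the terms are fixed, these questions have no answer. The setting, unless another is named: electronic energy, ωB97M-V/def2-TZVP//B3LYP-D3(BJ)/def2-SVP, the gas phase, with a barrier measured from the separated molecules. The calculation puts this step at a barrier of 10.1 kcal/mol at ωB97M-V/def2-TZVP//B3LYP-D3(BJ)/def2-SVP in the gas phase, in electronic energy, above the separated molecules.

Does that figure belong to the saddle point alone, or to the method as well? For this step, on the geometries optimised at B3LYP-D3(BJ)/def2-SVP, the saddle point's and those of the minima on both sides, the barrier in electronic energy above the separated molecules in the gas phase comes to 4.5 kcal/mol at B3LYP-D3(BJ)/def2-SVP, 13.0 kcal/mol at B3LYP/6-31G(d), 4.2 kcal/mol at B3LYP-D3(BJ)/6-31G(d) and 10.1 kcal/mol at ωB97M-V/def2-TZVP. Two of those entries ask for a direct comparison with the level that produced the geometries. For the first, in electronic energy in the gas phase, the change from B3LYP-D3(BJ)/def2-SVP to B3LYP/6-31G(d)//B3LYP-D3(BJ)/def2-SVP raises the barrier, counted from the separated molecules, by 8.5 kcal/mol. For the second, in electronic energy in the gas phase, the change from B3LYP-D3(BJ)/def2-SVP to B3LYP-D3(BJ)/6-31G(d)//B3LYP-D3(BJ)/def2-SVP moves the barrier, counted from the separated molecules, by 0.3 kcal/mol: the two values count as about the same.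

What happens to the barrier once a medium is present? Two continuum models of one solvent come first. The barrier, counted from the separated molecules, rises by 4.8 kcal/mol on the way from the gas phase into a conductor-like polarizable continuum model of acetonitrile, at B3LYP-D3(BJ)/def2-SVP, in electronic energy. Next, the barrier, counted from the separated molecules, rises by 4.3 kcal/mol on the way from the gas phase into the SMD (solvation model based on density) continuum model of acetonitrile, at B3LYP-D3(BJ)/def2-SVP, in electronic energy. The same two kinds of model then take up a second solvent. The barrier, counted from the separated molecules, rises by 2.5 kcal/mol on the way from the gas phase into a conductor-like polarizable continuum model of toluene, at B3LYP-D3(BJ)/def2-SVP, in electronic energy. Next, the barrier, counted from the separated molecules, rises by 2.1 kcal/mol on the way from the gas phase into the SMD (solvation model based on density) continuum model of toluene, at B3LYP-D3(BJ)/def2-SVP, in electronic energy.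

One question remains: where does the step lead? The step has a -30.0 kcal/mol reaction energy at B3LYP-D3(BJ)/def2-SVP in the gas phase, in electronic energy, between the minima at the two ends of the path. The step shows a -33.9 kcal/mol reaction energy at ωB97M-V/def2-TZVP//B3LYP-D3(BJ)/def2-SVP in the gas phase, in electronic energy, between the minima at the two ends of the path.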